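As drawn, the reactant `C[C@@H:3](O[Si](C)(C)C)[C:8](=O)[N:4]=[N+:7]=[N-:1]` has three groups on C3 besides its link to the carbonyl carbon C8: a methyl group, a hydrogen and a trimethylsilyloxy group. The oxygen of that last group joins C3 to silicon, and the silicon carries three methyl groups of its own. C8 bears a doubly bonded oxygen and the azide chain, whose atoms run N4, N7, N1 outward from C8. The structure places a formal positive charge on N7 and a formal negative charge on N1.

The products are `C[C@H:3]([N:4]=[C:8]=O)O[Si](C)(C)C` and dinitrogen, `[N:7]#[N:1]`. In the first of these, C3 is bonded to N4, and C8 is bonded only to N4 and to its oxygen. Reading across the reaction, one bond forms and two bonds break: C3-N4 forms, while C3-C8 and N4-N7 break. C8-N4 rises to a double bond, and N7 and N1 leave as a triple-bonded molecule. N4 starts with C8 and N7 as its neighbours and ends with C3 and C8, so it exchanges one partner for another. C3 moves from C8 to N4 and takes its methyl group, hydrogen and silyloxy group along.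

The drawings leave several matters open. Where on the path does the transition state lie, and how high is it? Do the bonds change together or one after the other? In how many stages does the path run?

To follow the path, two conventions are needed. Barriers are counted from the minimum at the reactant end of the path; unless something else is named they are given in electronic energy, in the gas phase, at B3LYP-D3(BJ)/def2-SVP. Further, by bond order is meant the Wiberg bond order in the IAO basis, by charge the IAO charge.

The atoms to watch are C3, C8, N4 and N7: the gap that separates C3 from N4, and the two bonds that must break. In the calculation, at 1% of the stretch of the path in which the bonds change the electronic energy at B3LYP-D3(BJ)/def2-SVP in the gas phase is 14.3 kcal/mol above the minimum at the reactant end of the path, with C3-N4 at 2.41 Å (bond order 0.02), C3-C8 at 1.55 Å (0.90), N4-N7 at 1.39 Å (1.24).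

The next matter is the summit of the path. For this saddle point, the transition state comes at 19% of the stretch of the path in which the bonds change, and judged by how far the bond changes have come, the transition state is early. The calculation assigns it a barrier of 32.9 kcal/mol in electronic energy above the minimum at the reactant end of the path at B3LYP-D3(BJ)/def2-SVP in the gas phase. Beside that value stands a barrier of 26.7 kcal/mol in electronic energy above the minimum at the reactant end of the path at ωB97M-V/def2-TZVP//B3LYP-D3(BJ)/def2-SVP in the gas phase.

Beyond the summit, the same three atom pairs remain the ones to look at, with C3 and N4 now the pair of interest. On the computed path, at 76% of the stretch of the path in which the bonds change the electronic energy at B3LYP-D3(BJ)/def2-SVP in the gas phase is 18.8 kcal/mol below the minimum at the reactant end of the path, with C3-N4 at 1.76 Å (bond order 0.64), C3-C8 at 2.14 Å (0.10), N4-N7 at 2.66 Å (0.01).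

What, then, is the sequence of the bond changes? Bond by bond, N4-N7 reaches half of its change at 14% of the stretch of the path in which the bonds change, C3-C8 reaches half of its change at 36% of that stretch, and C3-N4 reaches half of its change at 61% of that stretch. For the two breaking bonds, along the path N4-N7 changes before C3-C8. For the nitrogen centre N4, along the path C3-N4 lags behind N4-N7. As for the number of stages, the path runs in one stage.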